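Start with what hangs on the reacting carbons in `CC[CH:2]=[C:9]=O.CC(C)(C)[CH:1]=[C:7]=O>>CC[C@H:2]1[C:9](=O)[C@H:1](C(C)(C)C)[C:7]1=O`.

As drawn, from left to right, this step is a [2+2] cycloaddition of two ketenes to a cyclobutane-1,3-dione.

What do you see on the left? In `CC[CH:2]=[C:9]=O`, C2 carries one hydrogen and an ethyl group, joined to C2 through its methylene carbon. In `CC(C)(C)[CH:1]=[C:7]=O`, C1 carries one hydrogen and a tert-butyl group, whose carbon attached to C1 bears three methyl groups and no hydrogen. And C9 and C7? Each is the central carbon of its ketene, with a double bond to oxygen on one side, a double bond to C2 or C1 on the other, and no further substituent.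

Which bonds change? Pair the atoms across the two molecules, and you find that each new bond joins the substituted end of one ketene to the central carbon of the other. C2-C7 forms, joining the ethyl-bearing carbon to the central carbon of the other ketene. C9-C1 forms, joining the central carbon of the ethyl-bearing ketene to the carbon with the tert-butyl group. What becomes of the old carbon-carbon double bonds? C2-C9 drops to a single bond, and C1-C7 drops to a single bond. The oxygens stay doubly bonded to C9 and C7.

What is new in `CC[C@H:2]1[C:9](=O)[C@H:1](C(C)(C)C)[C:7]1=O`? A four-membered ring runs through C2, C9, C1 and C7, with the two carbonyl carbons alternating with the two substituted carbons. C2 now bears its ethyl group and C1 its tert-butyl group, each with one hydrogen, and each is drawn as a stereocentre.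

Both barriers are electronic energies in the gas phase, counted from the separated molecules, on geometries from B3LYP-D3(BJ)/def2-SVP.

Between B3LYP/def2-SVP and B3LYP-D3(BJ)/def2-SVP this step's barrier moves by -6.5 kcal/mol: from 20.5 kcal/mol to 14.0 kcal/mol.

In its class, 99 steps computed alike, the same change comes to -6.1 kcal/mol in the median and to between -8.0 kcal/mol and -4.8 kcal/mol in eight of ten: this step lies inside that span.

For a next step of this class computed alike: add the class's median to the barrier at B3LYP/def2-SVP and allow for 1.9 kcal/mol: in eight of ten or more of these steps the sum lay that near the barrier at B3LYP-D3(BJ)/def2-SVP.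

This step's own sum, 14.4 kcal/mol, misses its barrier at B3LYP-D3(BJ)/def2-SVP by 0.4 kcal/mol: within the allowance; taken as it is, the barrier at B3LYP/def2-SVP misses that at B3LYP-D3(BJ)/def2-SVP by 6.5 kcal/mol; this step is itself among the 99 steps counted.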